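`O=[N+]([O-])c1cc[c:2]([S@@+:7]([CH2-:8])[CH2:5][CH3:6])cc1`

The sulfur atom S7 of `O=[N+]([O-])c1cc[c:2]([S@@+:7]([CH2-:8])[CH2:5][CH3:6])cc1` bears the formal positive charge and carries three carbon groups: an aryl ring through C2, with a nitro group para to sulfur; an ethyl group through C5; and the methylene carbon C8, which bears the formal negative charge. C6 is the methyl end of the ethyl group, one carbon removed from S7, and H6 is one of its three hydrogens. The step as drawn is `O=[N+]([O-])c1cc[c:2]([S@@+:7]([CH2-:8])[CH2:5][CH3:6])cc1>>O=[N+]([O-])c1cc[c:2]([S:7][CH3:8])cc1.[CH2:5]=[CH2:6]`. The step drawn here, read from left to right, is an alpha',beta elimination of a free sulfonium ylide over five centres, the ylide carbon taking the beta hydrogen, giving an alkene and a sulfide. H6 passes from C6 to C8: the H6-C6 bond breaks and the H6-C8 bond forms. The C5-S7 bond breaks as well, and C6-C5 rises to a double bond. That new double bond stands in ethene, `[CH2:5]=[CH2:6]`, with two hydrogens on each of C5 and C6. In the sulfide `[CH3:8][S:7][c:2]1ccc([N+](=O)[O-])cc1`, S7 has two carbon neighbours, C2 and C8, the formal charges on S7 and C8 are gone, and C8 is a methyl carbon. Gas phase, electronic energies, barriers from the reactant at its lowest located minimum; the geometries come from B3LYP-D3(BJ)/def2-SVP. The barrier of this step: 12.3 kcal/mol at B3LYP-D3(BJ)/def2-SVP; 15.7 kcal/mol at B3LYP-D3(BJ)/def2-TZVP; the move, +3.4 kcal/mol. The median move among 62 steps of its class computed alike is +3.5 kcal/mol; between +3.1 kcal/mol and +4.0 kcal/mol fall eight of ten moves: this step lies inside that span. For a next step computed alike, put the B3LYP-D3(BJ)/def2-TZVP barrier at the B3LYP-D3(BJ)/def2-SVP barrier plus the class's median, allowance 0.5 kcal/mol: no fewer than eight of ten counted steps lay within the allowance. If nothing is added, this step's barrier at B3LYP-D3(BJ)/def2-SVP is 3.4 kcal/mol off the one at B3LYP-D3(BJ)/def2-TZVP; counting the median in, the sum is 15.8 kcal/mol, the distance 0.1 kcal/mol: within the allowance. This step is one of the 62 steps counted.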